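I start with what is drawn. The reactant is `N#CC[C:1]1=[CH:4][CH2:9][O:6][C:8](=O)[CH2:2]1`, a six-membered ring of C1, C4, C9, O6, C8 and C2. A cyanomethyl group sits on C1. C1 and C4 share the ring double bond. C9 is a methylene carbon joined to the ring oxygen O6. C8 carries the carbonyl oxygen, so the ester group lies inside the ring. C2 is a methylene carbon between C8 and C1.

The products are `[CH2:9]=[CH:4][C:1](=[CH2:2])CC#N` and `O=[C:8]=[O:6]`. I read off the changes now. C2-C8 breaks and C9-O6 breaks, so the ring opens at two places. C8 leaves with O6 and the carbonyl oxygen. C2-C1 rises to a double bond, and C4-C9 rises to a double bond. O6-C8 rises to a double bond as well. C1-C4 drops to a single bond. That settles the bookkeeping, and I move on.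

How should this run? The forecaster pictured electrons moving around the ring in one sweep, so it expected a single transition state and no intermediate. The forecaster argued that C9-O6 should be the weaker of the two breaking bonds. It reasoned that stretching this bond would give C9 allylic character next to C4 and C1. The forecaster judged C2-C8 to be stronger, and it thought that bond would gain less from early stretching. So it expected the carbon-oxygen bond to lead and the carbon-carbon bond to follow within the same transition state. The forecaster reasoned that the reaction would be uphill in electronic energy, so it expected a central transition state. The forecaster thought two sigma bonds would have to loosen before the new pi bond and the carbon dioxide paid anything back, and it guessed a figure for the barrier from that.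

Now the path itself. What follows is electronic energy at B3LYP-D3(BJ)/def2-SVP in the gas phase wherever nothing else is named, with each barrier counted from the minimum at the reactant end of the path. The charges are IAO charges and the bond orders are of Wiberg's kind, in the IAO basis. At each point I will watch two things: the length of each breaking bond and its bond order.

What do the two breaking bonds look like near the reactant end? At 2% of the stretch of the path in which the bonds change the electronic energy at B3LYP-D3(BJ)/def2-SVP in the gas phase is 11.5 kcal/mol above the minimum at the reactant end of the path, with C2-C8 at 1.53 Å (bond order 0.94), C9-O6 at 1.59 Å (0.85).

Next I want the top of the climb. Here the climb comes out as a barrier in electronic energy above the minimum at the reactant end of the path at B3LYP-D3(BJ)/def2-SVP in the gas phase that comes to 40.5 kcal/mol. Beside it stands a barrier in electronic energy above the minimum at the reactant end of the path at ωB97M-V/def2-TZVP//B3LYP-D3(BJ)/def2-SVP in the gas phase that comes to 45.7 kcal/mol. The blind forecast of 40.0 kcal/mol for the barrier in electronic energy above the minimum at the reactant end of the path at B3LYP-D3(BJ)/def2-SVP in the gas phase came out 0.5 kcal/mol too low, which counts as a hit.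

Where on the path does the top stand? The transition state lies at 53% of the stretch of the path in which the bonds change. The blind forecast that the transition state would be central holds: judged by how far the bond changes have come, the transition state is central.

Now I look past the top, at the same two bonds on the way down. At 75% of the stretch of the path in which the bonds change the electronic energy at B3LYP-D3(BJ)/def2-SVP in the gas phase is 33.0 kcal/mol above the minimum at the reactant end of the path, with C2-C8 at 2.05 Å (bond order 0.27), C9-O6 at 2.36 Å (0.08).

Do the two bonds change together or one after the other? I compare their midpoints. C9-O6 is half changed at 41% of the stretch of the path in which the bonds change, and C2-C8 is half changed at 61% of that stretch. The sequence: the blind forecast that C9-O6 would change before C2-C8 along the path holds: along the path C2-C8 lags behind C9-O6.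

One question remains, the shape of the whole path: the forecast that the path would run in one stage holds: along the path the bonds change in one stage.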